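The forecaster saw the drawn structures, the bonds that change and what was asked; it saw no number of the calculation. The drawing is `Fc1ccc([N:8]=[N+:7]=[N-:3])cc1.O=C[CH:9]=[CH2:2]>>O=C[C@H:9]1[N:3]=[N:7][N:8](c2ccc(F)cc2)[CH2:2]1`. The step drawn here, read from left to right, is a 1,3-dipolar cycloaddition of an azide to an alkene. Partner A is `[N-:3]=[N+:7]=[N:8]c1ccc(F)cc1`, which bears N3, N7 and N8, and partner B is `[CH2:2]=[CH:9]C=O`, which bears C2 and C9. Reading the labels, N8 carries the fluorophenyl ring, N7 is the middle nitrogen and N3 is the free end of the azide. On the other molecule, C2 is the methylene end of the alkene and C9 carries the aldehyde group. Two bonds form, N8-C2 and N3-C9, and they close a ring of five atoms. In the drawing C2-C9 drops to a single bond and N8-N7 drops to a single bond, while N3-N7 is drawn double on both sides.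

From the structures the forecaster reasoned that the aldehyde group would pull electron density out of the alkene and would make C2 the more electrophilic carbon. It reasoned that the azide would carry its richest electron density on N8, with N3 comparatively poor. The forecaster expected the main orbital contact to run between N8 and C2, and it expected N8-C2 to be the shorter of the two new bonds at the saddle point. N3-C9 should stay the longer one because C9 should be the less electrophilic carbon. The forecaster reasoned that both bonds would still be long at that point. It pictured a central saddle point, neither very early nor very late. The forecaster reasoned that matched polarity would help the barrier, while an aryl azide would hold it back as a fairly unreactive dipole.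

Now the calculation, starting with the optimised saddle point. It is the s-cis one, with the carbonyl oxygen on the same side of its bond to C9 as the double bond C2-C9. The calculation places N8-C2 at 2.03 Å at the transition state. The forecast of 2.15 Å for N8-C2 came out 0.12 Å too long, which counts as a hit. The other new bond stands as N3-C9 at 2.25 Å. For that contact at C9, the forecast of 2.35 Å for N3-C9 came out 0.10 Å too long, which counts as a hit. The finished ring has N8-C2 at 1.46 Å at the product end of the path and N3-C9 at 1.50 Å.

How far have the bonds come at the saddle point? By bond order is meant the Wiberg bond order in the IAO basis, by charge the IAO charge, at B3LYP-D3(BJ)/def2-SVP. The new bonds appear as N8-C2 with a bond order of 0.39 at the transition state and N3-C9 with a bond order of 0.30. The old framework shows N8-N7 with a bond order of 1.39, C2-C9 with a bond order of 1.48 and N3-N7 with a bond order of 2.13. Along the path the bonds change in one stage. N8-C2 stands at 40% of its change in bond order at the transition state, and N3-C9 stands at 31% of its change in bond order. On average the two forming bonds stand at 36% of their change in bond order. The blind forecast that the transition state would be central does not hold: the saddle point is early.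

Next, the electrons. Partner A has given up 0.03 e of charge at the transition state, and partner B has taken up 0.03 e of charge at the transition state. The frontier orbitals of the separate molecules come into it as well: the gap from the HOMO of partner B to the LUMO of partner A at B3LYP-D3(BJ)/def2-SVP, 6.0 eV, is larger than the gap from the HOMO of partner A to the LUMO of partner B at B3LYP-D3(BJ)/def2-SVP, 4.3 eV.

Then comes the cost of reaching that geometry. Energies are given in electronic energy at M06-2X/def2-TZVP//B3LYP-D3(BJ)/def2-SVP in the gas phase and a barrier is counted from the separated molecules, unless something else is named. The electronic distortion energy of partner A at B3LYP-D3(BJ)/def2-SVP in the gas phase, 19.2 kcal/mol, is larger than that of partner B, 7.2 kcal/mol. Against that stands an electronic interaction energy of -15.8 kcal/mol between the two distorted partners at the transition state at B3LYP-D3(BJ)/def2-SVP in the gas phase. Over the whole step the calculation has a reaction energy of -25.0 kcal/mol between the separate, relaxed molecules of the two sides, in electronic energy at M06-2X/def2-TZVP//B3LYP-D3(BJ)/def2-SVP in the gas phase.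

How high is the climb? The barrier in electronic energy above the separated molecules in the gas phase, always with the saddle point and the minima on both sides as optimised at B3LYP-D3(BJ)/def2-SVP, comes to 10.7 kcal/mol at B3LYP-D3(BJ)/def2-SVP, 10.1 kcal/mol at PBE0-D3(BJ)/def2-SVP, 13.6 kcal/mol at PBE0-D3(BJ)/def2-TZVP, 16.0 kcal/mol at ωB97X-D/6-311+G(d,p) and 18.9 kcal/mol at M06-2X/def2-TZVP. The blind forecast of 16.5 kcal/mol for the barrier in electronic energy above the separated molecules at M06-2X/def2-TZVP//B3LYP-D3(BJ)/def2-SVP in the gas phase came out 2.4 kcal/mol too low.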